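`O=[CH:3][NH:5][CH3:1]`

Let us put the bonds on the board. C3-H1 forms, C1-H1 breaks, N5-C3 breaks, and C1-N5 rises to a double bond. The hydrogen member is `O=[CH:3][NH:5][CH3:1]>>[NH:5]=[CH2:1].O=[CH2:3]`, and we see that H1 sits on C1 in the reactant and on C3 in the product, while the formyl carbon C3 is bonded to N5 on the one side and not on the other. The four reacting atoms C1, H1, C3 and N5 form a ring of four atoms at the transition state.

Now the one change. In the hydrogen member, `[CH3:1][NH:5][CH:3]=O`, C1 carries hydrogens only besides N5. In the methyl member, `C[CH2:1][NH:5][CH:3]=O`, one of those hydrogens is replaced by a methyl group, and the products are `[H]/[N:5]=[CH:1]\C` and `[CH2:3]=O`. The varied group stands directly on C1, an atom that gives up H1 and gains double-bond character toward N5. It is one atom away from N5 and two from C3.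

What do we want to know? How high is each barrier? What charge does C1 carry at each saddle point? How far has each bond come there, and where does each step finish in energy?

We need a convention for the energies: what follows is electronic energy at B3LYP-D3/TZVP in the gas phase wherever nothing else is named, with each barrier counted from the reactant as the data set optimised it on its own. The energies are the RGD1 data set's own, at B3LYP-D3/TZVP; the set assigned each saddle point to its reaction with a trained classifier and reports no path followed from any of them at a DFT level; bond orders and charges are ours, at B3LYP-D3(BJ)/def2-SVP on the data set's geometries. On the barriers, going from the hydrogen member to the methyl member lowers the barrier in electronic energy at B3LYP-D3/TZVP in the gas phase (above the reactant as the data set optimised it on its own) by 5.5 kcal/mol, from 90.1 kcal/mol to 84.6 kcal/mol.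

Next we look at the two transition states one beside the other. A word on the quantities we use: the bond orders are of Wiberg's kind, in the IAO basis and the charges are IAO charges, at B3LYP-D3(BJ)/def2-SVP on the data set's geometries. The methyl group stands on C1. We ask about the bond from C1 to H1, set against the amide bond. For the parent, C1-H1 is further along than N5-C3 at the transition state of the hydrogen member. For the substituted case, at the transition state of the methyl member, N5-C3 is less advanced than C1-H1. Then the new bond to the formyl carbon: at the transition state of the methyl member, N5-C3 is less advanced than C3-H1.

Now the charge on the substituted carbon itself: the charge on C1 at the transition state of the hydrogen member, -0.08 e, is more negative than that at the transition state of the methyl member, 0.08 e. For the remaining reacting atoms and the overall measures of bond change we find that the two members are about the same in the mean share of their change in bond order that the three forming and breaking bonds have made, the charge on H1, the charge on N5, the charge on C3 and the synchronicity, all at the transition state.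

What remains is the product side, where the imine carbon either carries the methyl group or does not: the reaction energy in electronic energy at B3LYP-D3/TZVP in the gas phase (between the molecules of the two sides, each as the data set optimised it on its own) for the hydrogen member, 44.2 kcal/mol, is higher than that for the methyl member, 40.0 kcal/mol.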